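`FC(F)(F)[C:2]#[CH:8].Cl[B:5](Cl)[Cl:4]>>FC(F)(F)/[C:2](=[CH:8]/[Cl:4])[B:5](Cl)Cl`

`FC(F)(F)c1ccc([C:2]#[CH:8])cc1.Cl[B:5](Cl)[Cl:4]>>FC(F)(F)c1ccc(/[C:2](=[CH:8]/[Cl:4])[B:5](Cl)Cl)cc1`

The two reactions shown share their class: either one, taken from left to right as drawn, is a haloboration of an alkyne, boron and the halogen adding to one side over four centres.

The single change between the two structures is the group on C2: a trifluoromethyl group in the trifluoromethyl member, a 4-(trifluoromethyl)phenyl group in the 4-(trifluoromethyl)phenyl member. The left-hand side of each reaction holds two molecules, a terminal alkyne and boron trichloride. In the alkyne, C2 and C8 share a triple bond, C8 carries a hydrogen atom, and C2 carries the varied group. In boron trichloride, B5 carries three chlorine atoms, one of them Cl4. The right-hand side of each reaction is one molecule, an alkene. Two bonds are new there: C2-B5 and C8-Cl4. One bond is gone: B5-Cl4. C2-C8 is drawn as a triple bond on the left-hand side and as a double bond on the right-hand side. As drawn, B5 and Cl4 stand cis across that double bond, and the varied group stands trans to Cl4. On both sides of both reactions, the varied group is bonded directly to C2, an atom whose bonds change. In the trifluoromethyl member, the carbon atom bearing the three fluorine atoms is the one bonded to C2. In the 4-(trifluoromethyl)phenyl member, a ring carbon is bonded to C2. The trifluoromethyl group of that ring stands at the para position, further off from the bonds that change.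

Either member's reaction energy is a difference between the separate, relaxed molecules of the two sides: right-hand side less left-hand side; the four reaction energies are electronic energies, computed at B3LYP-D3(BJ)/def2-SVP; structures are not part of the comparison: reactants and products are the gas-phase ones in both media; a difference of 1.0 kcal/mol or less is too close to call; above that, the lower reaction energy is the more negative or less positive one.

The trifluoromethyl member has a reaction energy of -25.7 kcal/mol in the gas phase, the 4-(trifluoromethyl)phenyl member one of -18.0 kcal/mol; the difference comes to 7.7 kcal/mol, and the lower value belongs to the trifluoromethyl member.

For the reaction energy in a conductor-like polarizable continuum model of toluene the calculation returns -25.2 kcal/mol for the trifluoromethyl member and -17.5 kcal/mol for the 4-(trifluoromethyl)phenyl member: the trifluoromethyl member is lower in reaction energy by 7.7 kcal/mol.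

The 4-(trifluoromethyl)phenyl member's reaction energy less the trifluoromethyl member's equals the energy of an exchange on paper, in which the 4-(trifluoromethyl)phenyl member's reaction runs forwards and the trifluoromethyl member's backwards.

The shifts from the gas phase to the conductor-like model of toluene are +0.5 kcal/mol (the trifluoromethyl member) and +0.5 kcal/mol (the 4-(trifluoromethyl)phenyl member); the difference is +7.7 kcal/mol both times: unchanged to the tenth.

The count for this class covers 52 pairs built from 61 reactions: one reaction energy shifts by 0.6 kcal/mol and a pair's difference by 0.2 kcal/mol (median sizes); in eight pairs out of ten the difference changes by 0.2 kcal/mol at most; 28 pairs can be ranked in the gas phase, and in the conductor-like model of toluene the ranking is unchanged in 26, reversed in none and lost, as too close, in 2; this pair was itself counted for the class.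

In the case of one more pair from this class, estimate the difference in the conductor-like model of toluene by the one in the gas phase; eight times out of ten the two lie within 0.2 kcal/mol; in 26 of the 28 ranked pairs the lower member stays the same; for a single reaction energy the median shift is 0.6 kcal/mol: at least twice a difference's 0.2 kcal/mol; whether the continuum model is right in itself, these counts do not say.

The rule holds exactly here: the difference is the same to the tenth at both settings; the trifluoromethyl member stays the lower member, in the gas phase and in the conductor-like model of toluene.

How often such an estimate holds was counted on some computed cases of the class; for further cases it may hold less often.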